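`c1coc([C:5]2=[CH:4][CH2:7][N:9]=[N:1][CH2:6]2)c1`

A furan ring sits on C5, joined through the carbon next to its oxygen. In the ring of `[CH:4]1=[C:5](c2ccco2)[CH2:6][N:1]=[N:9][CH2:7]1`, which has six atoms, C5 is double-bonded to C4. C5 also carries the methylene C6, and C4 carries the methylene C7. C6 is bonded to N1 and C7 to N9, and N1 and N9 share a double bond.

Which bonds have to change? Two bonds break: C6-N1 and C7-N9. C6-C5 rises to a double bond, and so does C4-C7, while C5-C4 drops to a single bond. N9-N1 rises to a triple bond. What leaves is `N#N`, and what stays is the diene `C=CC(=C)c1ccco1`.

What should the step release? The forecaster reasoned that the triple bond of dinitrogen would make the leaving fragment a thermodynamic sink. The forecaster expected further stabilisation of the diene from conjugation of the new C5-C6 double bond with the furan ring. The step should therefore be strongly downhill.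

And what should it cost? The forecaster pictured both carbon-nitrogen bonds stretching in concert through a cyclic transition state. It thought that some energy would be needed before the triple bond and the diene conjugation paid back. The forecaster expected the furyl group to help by stabilising the double-bond character emerging at C5-C6. It also reasoned that the furyl group would make C6 and C7 electronically unequal, and that this should make the transition state a little asynchronous and the barrier slightly lower.

How high is the saddle point? Energies are given in electronic energy at ωB97M-V/def2-TZVP//B3LYP-D3(BJ)/def2-SVP in the gas phase, unless something else is named, and a barrier is counted from the reactant at its lowest located minimum. The climb to it comes out as a barrier of 13.5 kcal/mol in electronic energy above the reactant at its lowest located minimum at ωB97M-V/def2-TZVP//B3LYP-D3(BJ)/def2-SVP in the gas phase. The blind forecast of 30.0 kcal/mol for the barrier in electronic energy above the reactant at its lowest located minimum at ωB97M-V/def2-TZVP//B3LYP-D3(BJ)/def2-SVP in the gas phase came out 16.5 kcal/mol too high.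

How far down does the energy go in the end? The whole step comes to a reaction energy of -33.6 kcal/mol in electronic energy between the separate, relaxed molecules of the two sides at ωB97M-V/def2-TZVP//B3LYP-D3(BJ)/def2-SVP in the gas phase. The blind forecast of -45.0 kcal/mol for the reaction energy in electronic energy between the separate, relaxed molecules of the two sides at ωB97M-V/def2-TZVP//B3LYP-D3(BJ)/def2-SVP in the gas phase came out 11.4 kcal/mol too low.

Where else can the count begin? The path offers a starting point of its own, and from there comes a barrier of 13.5 kcal/mol in electronic energy above the minimum at the reactant end of the path at ωB97M-V/def2-TZVP//B3LYP-D3(BJ)/def2-SVP in the gas phase.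

What does the choice of functional do? The barrier in electronic energy above the reactant at its lowest located minimum in the gas phase, always with the saddle point and the minima on both sides as optimised at B3LYP-D3(BJ)/def2-SVP, comes to 10.5 kcal/mol at B3LYP-D3(BJ)/def2-SVP, 13.0 kcal/mol at M06-2X/6-31G(d), 14.4 kcal/mol at ωB97X-D/6-311+G(d,p), 14.4 kcal/mol at ωB97X-D/def2-TZVP and 13.5 kcal/mol at ωB97M-V/def2-TZVP. Set against the level of the geometry, in electronic energy in the gas phase, the change from B3LYP-D3(BJ)/def2-SVP to M06-2X/6-31G(d)//B3LYP-D3(BJ)/def2-SVP raises the barrier, counted from the reactant at its lowest located minimum, by 2.5 kcal/mol. Next, in electronic energy in the gas phase, the change from B3LYP-D3(BJ)/def2-SVP to ωB97X-D/6-311+G(d,p)//B3LYP-D3(BJ)/def2-SVP raises the barrier, counted from the reactant at its lowest located minimum, by 3.9 kcal/mol, and in electronic energy in the gas phase, the change from B3LYP-D3(BJ)/def2-SVP to ωB97X-D/def2-TZVP//B3LYP-D3(BJ)/def2-SVP raises the barrier, counted from the reactant at its lowest located minimum, by 3.9 kcal/mol.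

The last question is the surrounding medium. With one solvent, going from the gas phase to a conductor-like polarizable continuum model of toluene at B3LYP-D3(BJ)/def2-SVP, in electronic energy, raises the barrier, counted from the reactant at its lowest located minimum, by 1.1 kcal/mol, and going from the gas phase to the SMD (solvation model based on density) continuum model of toluene at B3LYP-D3(BJ)/def2-SVP, in electronic energy, raises the barrier, counted from the reactant at its lowest located minimum, by 1.7 kcal/mol. With the other, going from the gas phase to a conductor-like polarizable continuum model of acetonitrile at B3LYP-D3(BJ)/def2-SVP, in electronic energy, raises the barrier, counted from the reactant at its lowest located minimum, by 2.0 kcal/mol, and going from the gas phase to the SMD (solvation model based on density) continuum model of acetonitrile at B3LYP-D3(BJ)/def2-SVP, in electronic energy, raises the barrier, counted from the reactant at its lowest located minimum, by 2.8 kcal/mol.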